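`[CH3:7][CH3:5].C=[C:3]=[CH2:4]`

Which groups sit on the reacting atoms? The two carbons of ethane, C5 and C7, are bonded to each other and carry three hydrogens each. In allene the middle carbon C3 bears hydrogen nowhere; it holds a double bond to the methylene end C4 and another to an unlabelled methylene end. Hydrogens are all that stand on C4, two of them. The step as drawn is `[CH3:7][CH3:5].C=[C:3]=[CH2:4]>>[CH2:7]=[CH2:5].C=[CH:3][CH3:4]`. A class means here the same pattern of bonds that form, break or change their order, between the same elements; its members are steps of two public data sets, computed anew.

Which hydrogens travel, and where to? Of the six hydrogens on ethane, two travel: H5 on C5 and H7 on C7, one on each of the neighbouring carbons. H5 passes to the middle carbon C3 of allene, and H7 passes to its end carbon C4. The other four hydrogens of ethane stay where they are drawn.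

Which bonds change? Two bonds break, C5-H5 and C7-H7. Two bonds form, H5-C3 and H7-C4. C5-C7 rises to a double bond, and C4-C3 drops to a single bond. The double bond from C3 to the unlabelled methylene end stands on both sides of the reaction.

What shape do the reacting atoms take at the saddle point? They form a ring of six atoms, running C5, H5, C3, C4, H7, C7 and back to C5.

What is new in the products? Ethene `[CH2:7]=[CH2:5]` carries the new double bond, with two hydrogens on each of C5 and C7. Propene `C=[CH:3][CH3:4]` has the former H5 on C3, and C4 is now a methyl group that bears the former H7.

On geometries from B3LYP-D3(BJ)/def2-SVP throughout: electronic energies in the gas phase, with barriers from the separated molecules. From B3LYP/def2-SVP to B3LYP-D3(BJ)/def2-SVP this step's barrier goes from 47.4 kcal/mol to 43.2 kcal/mol: by -4.2 kcal/mol. The 71 steps of its class computed alike show -5.7 kcal/mol in the median for that change, eight of ten between -6.9 kcal/mol and -4.7 kcal/mol: this step lies over the upper end of that span. A next step of this class computed alike: its barrier at B3LYP/def2-SVP plus the class's median, give or take 1.2 kcal/mol, is what to expect at B3LYP-D3(BJ)/def2-SVP: it held in eight of ten or more of these steps. This step's own sum, 41.7 kcal/mol, misses its barrier at B3LYP-D3(BJ)/def2-SVP by 1.5 kcal/mol: more than the allowance; without the median added the miss is 4.2 kcal/mol; this step is one of the 71 steps counted.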